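`COC(=O)C[N:1]=[N+:5]=[N-:3].C/[CH:6]=[CH:8]/C=O`

Student: I have an azide and an alkene here. What happens to their atoms, bond by bond, and how high is the barrier on the way?

Tutor: Let us begin with the ring of atoms in which the bonds change. It has five members: N1, N5 and N3 from the azide, C6 and C8 from the alkene. The whole reaction as drawn is `COC(=O)C[N:1]=[N+:5]=[N-:3].C/[CH:6]=[CH:8]/C=O>>COC(=O)C[N:1]1[N:5]=[N:3][C@H:6](C)[C@H:8]1C=O`.

As drawn, from left to right, this step is a 1,3-dipolar cycloaddition of an azide to an alkene.

Take the partners one at a time. The azide is `COC(=O)C[N:1]=[N+:5]=[N-:3]`. N1 carries a methylene carbon, and that carbon carries the ester group. N5 is the central nitrogen, with a formal positive charge, and N3 is the terminal nitrogen, with a formal negative charge. The alkene is `C/[CH:6]=[CH:8]/C=O`. C6 carries a methyl group, C8 carries the aldehyde group, and a double bond joins C6 to C8.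

Now read the other side of the arrow. The product is `COC(=O)C[N:1]1[N:5]=[N:3][C@H:6](C)[C@H:8]1C=O`. Two bonds form: N1-C8 and N3-C6. They close a ring of five atoms, with the ester side chain on N1, the methyl group on C6 and the aldehyde group on C8. N1-N5 drops to a single bond. C8-C6 drops to a single bond too. N5 and N3 are joined by a double bond in the ring.

Two conventions come in here, and we will need both from now on. Here the level is B3LYP-D3(BJ)/def2-SVP in the gas phase, energies are told in electronic energy and a barrier is measured from the complex of the two partners, save where something else is named. Bond orders are Wiberg bond orders in the IAO basis.

Take N1-C8 and N3-C6 as the two distances to watch along the path. 4% into the stretch of the path in which the bonds change, the electronic energy at B3LYP-D3(BJ)/def2-SVP in the gas phase stands at 9.4 kcal/mol above the complex of the two partners; N1-C8 is 2.52 Å long (bond order 0.05), N3-C6 is 2.53 Å long (0.07).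

Where does the transition state lie? The transition state lies at 47% of the stretch of the path in which the bonds change.

How high does it stand? The calculation puts the climb at a barrier of 20.2 kcal/mol at B3LYP-D3(BJ)/def2-SVP in the gas phase, in electronic energy, above the complex of the two partners. Beside that stands a barrier of 23.7 kcal/mol at ωB97M-V/def2-TZVP//B3LYP-D3(BJ)/def2-SVP in the gas phase, in electronic energy, above the complex of the two partners.

Is this transition state early or late? Early or late is judged here by the bond orders: on average the two forming bonds have come 38% of their way at the transition state (early under 40%, late over 60%), which makes it early; the place on the way, in per cent of the stretch, is a second measure.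

The path runs in one stage. The transition state is s-trans: the non-reacting carbonyl group on C8 has its oxygen on the side of its bond to C8 away from the double bond C8-C6.

Return to N1-C8 and N3-C6 once again. 100% into the stretch of the path in which the bonds change, the electronic energy at B3LYP-D3(BJ)/def2-SVP in the gas phase stands at 8.4 kcal/mol below the complex of the two partners; N1-C8 is 1.58 Å long (bond order 0.89), N3-C6 is 1.53 Å long (0.94). The path goes on beyond the point at 100% of that stretch: the energy there is still 5.9 kcal/mol above the minimum at the product end of the path. The step has a reaction energy of -14.3 kcal/mol at B3LYP-D3(BJ)/def2-SVP in the gas phase, in electronic energy, between the minima at the two ends of the path.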